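Let us put the step on the board and look at which groups sit on the reacting atoms: `C/[CH:6]=[CH:7]/[CH:9]=[CH2:4].CC[C:2]#[C:5]C(=O)C(F)(F)F>>CC[C:2]1=[C:5](C(=O)C(F)(F)F)[C@@H:6](C)[CH:7]=[CH:9][CH2:4]1`. C6 carries a methyl group, and C4 is a bare methylene end. On the other partner, C5 carries the trifluoroacetyl group and C2 carries an ethyl group. Two bonds form, C4-C2 and C6-C5, so a ring of six atoms closes. C9-C7 rises to a double bond, while C4-C9 and C7-C6 each drop to a single bond and C2-C5 drops from a triple to a double bond.

The step drawn here, read from left to right, is a Diels-Alder reaction with an alkyne as the dienophile.

Turning an acyl group about its bond to the alkyne carbon can give more than one saddle point, and only one of them is given here, so its barrier is not shown to be the lowest; a check of eight reactions of amide, aldehyde, trifluoromethyl ketone and diester alkynes (b3lyp-d3bj with def2-svp, up to five starts each) found two to four, the two lowest about the same in height on six, close on two.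

Before any energy goes up, we take the forecaster's reasoning. The forecaster reasoned that the trifluoroacetyl group pulls electron density from the triple bond and lowers the alkyne's empty orbital. It reasoned that the methyl group raises the diene's filled orbital. The forecaster thought that the diene would have to twist from its extended form into the folded one before bonding. The alkyne should lag behind a comparably activated alkene because its second pi bond would give no help and its linear shape would have to bend. The forecaster judged the barrier by weighing that activation against these costs. For the reaction energy, the forecaster reasoned that turning two pi bonds into two sigma bonds should release energy. It thought the remaining ring double bond would stay conjugated with the carbonyl. The forecaster judged the lost diene conjugation and the methyl group near the acyl group to be minor items.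

Now we need a convention for the energies: what follows is electronic energy at ωB97M-V/def2-TZVP on geometries from B3LYP-D3(BJ)/def2-SVP in the gas phase, with each barrier counted from the separated molecules, wherever nothing else is named. The calculation gives a barrier that comes to 15.9 kcal/mol above the separated molecules, in electronic energy at ωB97M-V/def2-TZVP//B3LYP-D3(BJ)/def2-SVP in the gas phase. The blind forecast of 19.0 kcal/mol for the barrier in electronic energy above the separated molecules at ωB97M-V/def2-TZVP//B3LYP-D3(BJ)/def2-SVP in the gas phase was 3.1 kcal/mol too high.

So how many barriers does this one saddle point have? We walk through the kinds of energy, and our first stop is a barrier that comes to 17.5 kcal/mol above the separated molecules, in electronic energy with zero-point energy at ωB97M-V/def2-TZVP//B3LYP-D3(BJ)/def2-SVP in the gas phase. On the geometry's own footing, going from electronic energy to electronic energy with zero-point energy at B3LYP-D3(BJ)/def2-SVP in the gas phase raises the barrier, counted from the separated molecules, by 1.6 kcal/mol.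

By the enthalpy of activation we mean the difference in enthalpy between the saddle point and the separated molecules, which carries the electronic energy, the zero-point energy and the thermal energy of vibration, rotation and translation. Our board then shows a barrier that comes to 16.7 kcal/mol above the separated molecules, in enthalpy at ωB97M-V/def2-TZVP//B3LYP-D3(BJ)/def2-SVP in the gas phase. Beside it we write that going from electronic energy to enthalpy at B3LYP-D3(BJ)/def2-SVP in the gas phase moves the barrier, counted from the separated molecules, by 0.8 kcal/mol: the two values count as about the same.

Free energy is the next stop, where we find a barrier that comes to 32.0 kcal/mol above the separated molecules, in free energy (harmonic, 1 atm) at ωB97M-V/def2-TZVP//B3LYP-D3(BJ)/def2-SVP in the gas phase. The companion entry says that going from electronic energy to free energy (harmonic, 1 atm) at B3LYP-D3(BJ)/def2-SVP in the gas phase raises the barrier, counted from the separated molecules, by 16.1 kcal/mol. Treating the low modes separately, we arrive at a barrier that comes to 32.1 kcal/mol above the separated molecules, in free energy (low modes after Grimme, 1 atm) at ωB97M-V/def2-TZVP//B3LYP-D3(BJ)/def2-SVP in the gas phase. The standard state is the remaining choice, and it brings us to a barrier that comes to 30.1 kcal/mol above the separated molecules, in free energy (harmonic, 1 M) at ωB97M-V/def2-TZVP//B3LYP-D3(BJ)/def2-SVP in the gas phase. With both choices made, we have a barrier that comes to 30.3 kcal/mol above the separated molecules, in free energy (low modes after Grimme, 1 M) at ωB97M-V/def2-TZVP//B3LYP-D3(BJ)/def2-SVP in the gas phase.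

Now we keep the geometries and vary the level. On the geometries optimised at B3LYP-D3(BJ)/def2-SVP, the saddle point's and those of the minima on both sides, the barrier in electronic energy above the separated molecules in the gas phase comes to 7.6 kcal/mol at B3LYP-D3(BJ)/def2-SVP, 17.9 kcal/mol at B3LYP/6-31G(d), 6.6 kcal/mol at B3LYP-D3(BJ)/6-31G(d), 13.0 kcal/mol at M06-2X/6-311+G(d,p) and 15.9 kcal/mol at ωB97M-V/def2-TZVP. We take the comparisons one at a time. First, set against B3LYP-D3(BJ)/def2-SVP, B3LYP/6-31G(d)//B3LYP-D3(BJ)/def2-SVP raises the barrier, counted from the separated molecules, by 10.3 kcal/mol; both barriers are in electronic energy in the gas phase. Then, set against B3LYP-D3(BJ)/def2-SVP, B3LYP-D3(BJ)/6-31G(d)//B3LYP-D3(BJ)/def2-SVP moves the barrier, counted from the separated molecules, by 1.0 kcal/mol: the two values count as about the same; both barriers are in electronic energy in the gas phase. Finally, set against B3LYP-D3(BJ)/def2-SVP, M06-2X/6-311+G(d,p)//B3LYP-D3(BJ)/def2-SVP raises the barrier, counted from the separated molecules, by 5.4 kcal/mol; both barriers are in electronic energy in the gas phase.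

The continuum models come last on the board. We begin with the one entry where going from the gas phase to a conductor-like polarizable continuum model of toluene at B3LYP-D3(BJ)/def2-SVP, in electronic energy, moves the barrier, counted from the separated molecules, by 0.4 kcal/mol: the two values count as about the same. The second entry says that going from the gas phase to the SMD (solvation model based on density) continuum model of toluene at B3LYP-D3(BJ)/def2-SVP, in electronic energy, moves the barrier, counted from the separated molecules, by 0.5 kcal/mol: the two values count as about the same. The third entry says that going from the gas phase to the SMD (solvation model based on density) continuum model of acetonitrile at B3LYP-D3(BJ)/def2-SVP, in electronic energy, moves the barrier, counted from the separated molecules, by 0.7 kcal/mol: the two values count as about the same.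

Where does the step lead? The path ends with a reaction energy of -56.0 kcal/mol between the minima at the two ends of the path, in electronic energy at ωB97M-V/def2-TZVP//B3LYP-D3(BJ)/def2-SVP in the gas phase. Its companion entry is a reaction energy of -54.6 kcal/mol between the minima at the two ends of the path, in electronic energy at B3LYP-D3(BJ)/def2-SVP in the gas phase. Our final entry is a reaction energy of -60.9 kcal/mol between the separate, relaxed molecules of the two sides, in electronic energy at ωB97M-V/def2-TZVP//B3LYP-D3(BJ)/def2-SVP in the gas phase. The blind forecast of -52.0 kcal/mol for the reaction energy in electronic energy between the separate, relaxed molecules of the two sides at ωB97M-V/def2-TZVP//B3LYP-D3(BJ)/def2-SVP in the gas phase was 8.9 kcal/mol too high.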